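The forecaster thought of a cyclic process on seeing `N1[C@@H]2[C@@H]([C@H]([C@@H:4]([C@@H:2](O)[C@H]2O)[O:8][C:5](C)=[O:3])O)N/C1=N\CCCc1ccccc1>>C[C:5]([OH:3])=[O:8].N1[C@@H]2[C@@H]([C@H]([CH:4]=[C:2]([C@H]2O)O)O)N/C1=N\CCCc1ccccc1`. In kind, the step is a loss of acetic acid from an acetate. The forecaster pictured O3 taking H2 from C2 in one concerted act, with O8-C4 breaking alongside.

What do the drawn structures themselves say? C4 carries the acetate through O8, and C2, its ring neighbour, carries a hydroxyl group and H2. The carbocycle has six members and is fused to a five-membered ring holding two nitrogen atoms. Three bonds are at stake: O3-H2 forms, while O8-C4 and C2-H2 break. In the acetic acid product C5-O3 becomes single and C5-O8 turns into a double bond. In the other product C4-C2 rises to a double bond, and C2 keeps its hydroxyl group.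

How high should the barrier be? The forecaster reasoned that the carbon-oxygen bond would be substantially ionised at the transition state. Positive character should develop at C4. The neighbouring hydroxyl-bearing carbons should disfavour that charge by withdrawing electron density. The hydroxyl on C2 should offer partial compensation. Its lone pairs should make H2 easier to remove and should stabilise the developing enol double bond. The forecaster weighed these effects into one figure for the barrier.

Where should H2 stand at the saddle point? The forecaster reasoned that the oxygen would be the stronger base in an ion-pair-like arrangement. The carbon-hydrogen bond was thought to be weakened by the adjacent hydroxyl. H2 should sit close to the centre between C2 and O3, slightly nearer O3.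

The source of the structures and energies is a neural network potential named OrbMol v2. The potential aims to copy ωB97M-V/def2-TZVPD. Every electronic energy holds a correction from a small network trained on similar steps at the potential's target DFT level. Energies are gas-phase electronic energy, counted from the minimum at the start of the path. How high is the climb, then? The reactant faces a 46.9 kcal/mol barrier. The blind forecast of 48.0 kcal/mol for the barrier was 1.1 kcal/mol too high. The step as a whole carries an energy change of 2.5 kcal/mol, between the two end minima, where the products stay together as one complex. The barrier comes from one initial conformer.

What becomes of the bond that holds the acetate on the ring? The reactant shows O8-C4 at 1.44 Å at the path's reactant end, and the saddle point shows O8-C4 of length 1.94 Å in the transition state. The bond orders are of Wiberg's kind, taken from GFN2-xTB. For this same bond the saddle point has a bond order of 0.37 for O8-C4 in the transition state. Beside it stand a bond order of 1.41 for C5-O3, a bond order of 1.46 for C5-O8 and a bond order of 1.32 for C4-C2.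

Where does the hydrogen stand in the calculation? Its two bonds at the saddle point carry a bond order of 0.40 for C2-H2 and a bond order of 0.41 for O3-H2. On the carbon side, the reactant has a C2-H2 length of 1.09 Å at the path's reactant end, and the saddle point has a C2-H2 separation of 1.35 Å at the saddle. The guess of 1.31 Å for C2-H2 came out 0.04 Å too short. On the oxygen side, the product has an O3-H2 length of 0.98 Å at the path's end, and the saddle point has an O3-H2 separation of 1.25 Å in the transition structure. The forecast of 1.29 Å for O3-H2 lay 0.04 Å too long. Electronic energies include no zero-point energy, while a hydrogen moves in this step.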